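The question: which bonds change between the two molecules drawn here, and what is to be said of the computed barrier of this step?

In `CCC(=O)[N-:2][N+:6](C)=[CH2:1]`, N2 bears a negative formal charge and a propanoyl group, N6 bears a positive formal charge and a methyl group, and C1 is a methylene end double-bonded to N6. In `N#CC[CH:3]=[CH2:7]`, C7 is the terminal methylene of the carbon-carbon double bond, and C3 bears a cyanomethyl group, which places the cyano group one carbon away from C3. The reaction as drawn is `CCC(=O)[N-:2][N+:6](C)=[CH2:1].N#CC[CH:3]=[CH2:7]>>CCC(=O)[N:2]1[N:6](C)[CH2:1][CH2:7][C@H:3]1CC#N`. As drawn, from left to right, this step is a 1,3-dipolar cycloaddition of an azomethine imine to an alkene.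

Two bonds form: C1-C7 joins the methylene end of the first molecule to the terminal alkene carbon, and N2-C3 joins the acylated nitrogen to the alkene carbon bearing the cyanomethyl group. C1-N6 drops to a single bond, and C7-C3 drops to a single bond. The product holds a ring of five atoms, with N2 and N6 adjacent. N2 and N6 carry no formal charge in the product. C3 ends as a stereocentre, drawn with one configuration, bearing one hydrogen and the cyanomethyl group.

Every structure stays as optimised in the gas phase; a solvent model changes the energy alone; as its zero a barrier has the separated molecules; one level serves throughout, B3LYP-D3(BJ)/def2-SVP, and the energies are electronic. For this step the calculation gives a barrier of 4.7 kcal/mol in the gas phase and of 6.2 kcal/mol in a conductor-like polarizable continuum model of toluene, a shift of +1.5 kcal/mol with the change of medium. Looking at all 222 counted steps of this class, eight of ten shifts lie from +0.8 kcal/mol to +2.6 kcal/mol, around a median of +1.6 kcal/mol; this step belongs to those counted and lies within that span. As for a further step of this class, the estimate of the barrier in the conductor-like model of toluene is the value in the gas phase plus 1.6 kcal/mol; the margin on that is 1.0 kcal/mol, the span's greatest distance from the median; the margin is as wide as the shift scatters in the class and says nothing of a model's accuracy; with 1.0 kcal/mol of margin on 1.6 kcal/mol, eight cases of ten share the sign of the shift, while its size runs from +0.8 kcal/mol to +2.6 kcal/mol. For the step at hand, 4.7 kcal/mol plus 1.6 kcal/mol gives 6.3 kcal/mol, and the calculation in the conductor-like model of toluene has 6.2 kcal/mol, a distance of 0.1 kcal/mol, inside the margin; the barrier in the gas phase, left as it is, lies 1.5 kcal/mol from the value computed in the conductor-like model of toluene. The path computed for this step runs through the endo saddle point.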